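When a paper quotes "the barrier" of a step, which number is that, given that one saddle point can carry several?

Look at the groups around the reacting atoms in `c1ccc([N+:7](=[CH2:1])[O-:6])cc1.C1COC([C:4]#[CH:8])O1>>c1ccc([N:7]2[CH2:1][CH:8]=[C:4](C3OCCO3)[O:6]2)cc1`. In the first partner, N7 carries the phenyl ring and the oxygen O6, which has a formal negative charge, while N7 itself has a formal positive charge. The methylene end C1 is joined to N7 by a double bond. In the second partner, C8 is the terminal alkyne carbon and keeps its hydrogen, and C4 carries the dioxolane ring. Across the arrow, C1-C8 forms and O6-C4 forms, C1-N7 drops to a single bond, and C4-C8 drops to a double bond. The product holds a new ring of five atoms. The step drawn here, read from left to right, is a 1,3-dipolar cycloaddition of a nitrone to an alkyne.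

Several questions are open. How high is the climb from the complex of the two partners to the saddle point? How does that figure move when one kind of energy replaces another, when the level of theory changes, and when a medium surrounds the molecules? And where does the step end?

We need a convention before any figure: unless something else is named, barriers are counted from the complex of the two partners and given in electronic energy, in the gas phase, at ωB97M-V/def2-TZVP//B3LYP-D3(BJ)/def2-SVP. On that footing, the calculation gives the step a barrier of 12.6 kcal/mol in electronic energy above the complex of the two partners at ωB97M-V/def2-TZVP//B3LYP-D3(BJ)/def2-SVP in the gas phase.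

Now keep the structures and change the kind of energy. The first stop on this line shows a barrier of 13.0 kcal/mol in electronic energy with zero-point energy above the complex of the two partners at ωB97M-V/def2-TZVP//B3LYP-D3(BJ)/def2-SVP in the gas phase. The enthalpy of activation is the enthalpy difference between the saddle point and the starting minimum, with the zero-point and thermal terms included. The step then has a barrier of 12.0 kcal/mol in enthalpy above the complex of the two partners at ωB97M-V/def2-TZVP//B3LYP-D3(BJ)/def2-SVP in the gas phase. The next stop brings a barrier of 15.3 kcal/mol in free energy (harmonic, 1 atm) above the complex of the two partners at ωB97M-V/def2-TZVP//B3LYP-D3(BJ)/def2-SVP in the gas phase. At the level of the geometry, the barrier, counted from the complex of the two partners, rises by 2.7 kcal/mol when free energy (harmonic, 1 atm) takes the place of electronic energy at B3LYP-D3(BJ)/def2-SVP in the gas phase. Treating the low modes differently gives a barrier of 14.4 kcal/mol in free energy (low modes after Grimme, 1 atm) above the complex of the two partners at ωB97M-V/def2-TZVP//B3LYP-D3(BJ)/def2-SVP in the gas phase. The standard state comes at the end of this line, with a barrier of 15.3 kcal/mol in free energy (harmonic, 1 M) above the complex of the two partners at ωB97M-V/def2-TZVP//B3LYP-D3(BJ)/def2-SVP in the gas phase and a barrier of 14.4 kcal/mol in free energy (low modes after Grimme, 1 M) above the complex of the two partners at ωB97M-V/def2-TZVP//B3LYP-D3(BJ)/def2-SVP in the gas phase.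

Next, return to electronic energy and vary the method on the same structures. With the saddle point and the minima on both sides kept as optimised at B3LYP-D3(BJ)/def2-SVP, the barrier in electronic energy above the complex of the two partners in the gas phase comes to 9.5 kcal/mol at B3LYP-D3(BJ)/def2-SVP, 10.7 kcal/mol at B3LYP/6-31G(d), 13.0 kcal/mol at M06-2X/6-311+G(d,p), 13.4 kcal/mol at M06-2X/def2-TZVP and 12.6 kcal/mol at ωB97M-V/def2-TZVP. Take the offsets one at a time. With B3LYP-D3(BJ)/def2-SVP as the reference, B3LYP/6-31G(d)//B3LYP-D3(BJ)/def2-SVP gives a barrier, counted from the complex of the two partners, that is 1.2 kcal/mol higher, in electronic energy in the gas phase. Next, with B3LYP-D3(BJ)/def2-SVP as the reference, M06-2X/6-311+G(d,p)//B3LYP-D3(BJ)/def2-SVP gives a barrier, counted from the complex of the two partners, that is 3.5 kcal/mol higher, in electronic energy in the gas phase. Likewise, with B3LYP-D3(BJ)/def2-SVP as the reference, M06-2X/def2-TZVP//B3LYP-D3(BJ)/def2-SVP gives a barrier, counted from the complex of the two partners, that is 3.9 kcal/mol higher, in electronic energy in the gas phase.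

The remaining setting is the surrounding medium. Going from the gas phase to a conductor-like polarizable continuum model of acetonitrile at B3LYP-D3(BJ)/def2-SVP, in electronic energy, raises the barrier, counted from the complex of the two partners, by 1.1 kcal/mol. In the other model of that solvent, going from the gas phase to the SMD (solvation model based on density) continuum model of acetonitrile at B3LYP-D3(BJ)/def2-SVP, in electronic energy, moves the barrier, counted from the complex of the two partners, by 0.8 kcal/mol: the two values count as about the same. Going from the gas phase to a conductor-like polarizable continuum model of toluene at B3LYP-D3(BJ)/def2-SVP, in electronic energy, moves the barrier, counted from the complex of the two partners, by 0.6 kcal/mol: the two values count as about the same. Likewise, going from the gas phase to the SMD (solvation model based on density) continuum model of toluene at B3LYP-D3(BJ)/def2-SVP, in electronic energy, moves the barrier, counted from the complex of the two partners, by 0.3 kcal/mol: the two values count as about the same.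

That leaves the end of the path. The step shows a reaction energy that comes to -50.3 kcal/mol in electronic energy between the minima at the two ends of the path at B3LYP-D3(BJ)/def2-SVP in the gas phase. The step also shows a reaction energy that comes to -52.2 kcal/mol in electronic energy between the minima at the two ends of the path at ωB97M-V/def2-TZVP//B3LYP-D3(BJ)/def2-SVP in the gas phase.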